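`N#CC[N:8]=[N+:1]=[N-:7].CO[C:3](C)=[CH2:5]`

Two bonds have to be made, N8-C3 and N7-C5, and the double bonds N8-N1 and C3-C5 each drop to a single bond, in the reaction as drawn: `N#CC[N:8]=[N+:1]=[N-:7].CO[C:3](C)=[CH2:5]>>CO[C@:3]1(C)[N:8](CC#N)[N:1]=[N:7][CH2:5]1`. The step drawn here, read from left to right, is a 1,3-dipolar cycloaddition of an azide to an alkene.

The azide is `N#CC[N:8]=[N+:1]=[N-:7]`. Its three nitrogens form a chain. N8 carries the substituent, N1 stands in the middle with a formal positive charge, and N7 is the terminal atom with a formal negative charge. The substituent on N8 is a cyanomethyl group: a methylene carbon that bears the cyano group, which is separated from N8 by that methylene carbon.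

The alkene is `[CH2:5]=[C:3](C)OC`. Its double bond joins C3 and C5. C3 bears a methoxy group and a methyl group and has no hydrogen. C5 is a methylene end with two hydrogens and no other substituent. The two ends of this double bond therefore differ as drawn: one is fully substituted, the other unsubstituted.

The product is `CO[C@@:3]1(C)[CH2:5][N:7]=[N:1][N:8]1CC#N`, a neutral molecule with a five-membered ring, made up of C3, N8, N1, N7 and C5. In this ring N8, the nitrogen with the cyanomethyl group, is bonded to C3, the carbon with the methoxy and methyl groups. N7, the terminal nitrogen of the azide, is bonded to the methylene end C5. N8 now has three single bonds: to C3, to N1 and to the methylene carbon of its substituent. C3 has four different neighbours, the methoxy oxygen, the methyl carbon, N8 and C5, and is drawn with a defined configuration. N1-N7 is drawn as a double bond in the azide and in the product alike, and the formal charges on N1 and N7 are absent from the drawn product. The cyano, methoxy and methyl groups stand unchanged on both sides of the reaction.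

At the saddle point of this step the reacting atoms N8, N1, N7, C5 and C3 form a ring of five atoms.

How far a bond has come means the share that it has made of its change in Wiberg bond order between the path's two ends; energies are electronic, at B3LYP-D3(BJ)/def2-SVP, in the gas phase, counted from the complex of the two partners. 19.9 kcal/mol is the barrier, -20.4 kcal/mol the reaction energy. The saddle point in numbers: N8-C3 2.34 Å (bond order 0.20) and N7-C5 2.05 Å (bond order 0.43). There the two forming bonds have come 32% of their way on the mean; in its class, 434 steps computed alike, the median is 35% and eight of ten lie between 26% and 39%: this step lies inside that span. Halved at the median of their reaction energies, -21.0 kcal/mol, these steps show a median of 34% at the saddle points of the more downhill half and of 37% in the other half: in this class the bonds have come less far at the saddle points of the more downhill steps; this step is of the less downhill half. Taken class by class, 87 classes computed alike: the classes' saddle points lie at a median of 27% in the third with the most downhill median reaction energies (-107.9 kcal/mol to -31.5 kcal/mol), 39% in the middle third, 51% in the third at the uphill end (-9.5 kcal/mol to +39.7 kcal/mol); this step's class, at -21.0 kcal/mol, belongs to the middle third; for related steps textbooks know this direction, the more downhill the earlier the saddle point, as the Hammond postulate.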